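On the nitrone side, `C/[N+:9]([O-:6])=[CH:5]/C1CC1`, C5 carries a cyclopropyl group and one hydrogen and is double-bonded to N9. N9 bears a methyl group and O6, with a formal positive charge on N9 and a formal negative charge on O6. The other partner, `COC(=O)OC[C:3]#[CH:2]`, is a terminal alkyne: C2 carries one hydrogen, and C3 carries a methylene group, whose oxygen links it to a methyl carbonate group. The reaction as drawn is `C/[N+:9]([O-:6])=[CH:5]/C1CC1.COC(=O)OC[C:3]#[CH:2]>>COC(=O)OC[C:3]1=[CH:2][C@H:5](C2CC2)[N:9](C)[O:6]1`. As drawn, from left to right, this step is a 1,3-dipolar cycloaddition of a nitrone to an alkyne. Two bonds form, C5-C2 and O6-C3. C5-N9 drops to a single bond, and C2-C3, triple as drawn in the alkyne, is double as drawn in the ring. The connectivity places C5, with its cyclopropyl group, on the terminal carbon C2 and O6 on C3, so the methylene group with its carbonate ends up on the ring carbon bound to O6. In the product, `COC(=O)OC[C:3]1=[CH:2][C@H:5](C2CC2)[N:9](C)[O:6]1`, the ring runs from C3 through C2, C5, N9 and O6 back to C3. The formal charges on N9 and O6 are gone, N9 keeps its methyl group, and C5 keeps its cyclopropyl group and is now a stereocentre.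

For the path, unless something else is named, barriers are counted from the complex of the two partners and given in electronic energy, in the gas phase, at B3LYP-D3(BJ)/def2-SVP. Bond orders are Wiberg bond orders in the IAO basis and charges are IAO charges. The atom pairs to read are C5 with C2 and O6 with C3. The point at 25% of the stretch of the path in which the bonds change has an electronic energy at B3LYP-D3(BJ)/def2-SVP in the gas phase of 14.0 kcal/mol above the complex of the two partners, with 2.37 Å for C5-C2 (bond order 0.16), 2.30 Å for O6-C3 (0.15). Where does the transition state lie? The transition state is reached at 41% of the stretch of the path in which the bonds change. How high does it stand? The calculation places it at a barrier of 16.8 kcal/mol in electronic energy above the complex of the two partners at B3LYP-D3(BJ)/def2-SVP in the gas phase. Beside it stands a barrier of 17.9 kcal/mol in electronic energy above the complex of the two partners at ωB97M-V/def2-TZVP//B3LYP-D3(BJ)/def2-SVP in the gas phase. How early or late is this transition state? The two forming bonds have made 32% of their change in bond order at the transition state, on average: by that measure (under 40% early, over 60% late) it is early; where it lies on the way, in per cent of the stretch, is another measure. The path has a single stage. Past the saddle point, the pairs to read are again C5 with C2 and O6 with C3. The point at 75% of the stretch of the path in which the bonds change has an electronic energy at B3LYP-D3(BJ)/def2-SVP in the gas phase of 3.8 kcal/mol below the complex of the two partners, with 1.71 Å for C5-C2 (bond order 0.84), 1.77 Å for O6-C3 (0.72). The point at 75% of that stretch is not the path's end: its energy stands 35.4 kcal/mol above the minimum at the product end of the path. The calculation finds a -39.2 kcal/mol reaction energy in electronic energy between the minima at the two ends of the path at B3LYP-D3(BJ)/def2-SVP in the gas phase.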